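`c1ccc([C:6]([CH:8]=[C:5]=[O:1])=[O:10])cc1.COC[CH:3]=[O:9]>>COC[C@H:3]1[O:10][C:6](c2ccccc2)=[CH:8][C:5](=[O:1])[O:9]1`

`c1ccc([C:6]([CH:8]=[C:5]=[O:1])=[O:10])cc1.FC(F)(F)[CH:3]=[O:9]>>FC(F)(F)[C@H:3]1[O:10][C:6](c2ccccc2)=[CH:8][C:5](=[O:1])[O:9]1`

The two reactions shown share their class: either one, taken from left to right as drawn, is a [4+2] cycloaddition of an alpha-oxoketene with a carbonyl compound to a 1,3-dioxin-4-one.

The methoxymethyl member and the trifluoromethyl member start from the same alpha-oxoketene, and in each it meets an aldehyde. The left-hand side of each reaction holds two separate molecules. In the alpha-oxoketene, a phenyl ring stands on the ketone carbon C6, which carries O10 as its carbonyl oxygen and is joined to C8. C8 is double-bonded to the ketene carbon C5, which carries O1. In the aldehyde, the carbonyl carbon C3 is double-bonded to O9. The right-hand side of each reaction holds one molecule with a six-membered ring, running C3, O10, C6, C8, C5, O9 and back to C3. Two bonds are new on that side: O10-C3 and C5-O9. No link between two atoms is gone altogether; the drawing changes the bond type of those already there. C3-O9 drops to a single bond, O10-C6 drops to a single bond, C8-C5 drops to a single bond, and C6-C8 rises to a double bond. The one group that changes is the substituent on C3: a methoxymethyl group in the methoxymethyl member, a trifluoromethyl group in the trifluoromethyl member. On the left-hand side it stands on the aldehyde carbon. On the right-hand side it stands on the ring carbon between O9 and O10. On both sides, then, it sits directly on C3, an atom whose bonds change.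

Reaction energies are ranked with their signs, the more negative being the lower, and not ranked at 1.0 kcal/mol or less apart; for both members the reaction energy is taken between the separate, relaxed molecules of the two sides, right-hand side less left-hand side; only the medium changes; the reaction energies stay electronic and at B3LYP-D3(BJ)/def2-SVP; the structures of reactants and products were optimised once, in the gas phase, and both media use them. Taken in the gas phase, the reaction energy is -35.2 kcal/mol in the methoxymethyl member's case and -36.5 kcal/mol in the trifluoromethyl member's: the trifluoromethyl member is lower in reaction energy by 1.3 kcal/mol. In a conductor-like polarizable continuum model of toluene, -33.7 kcal/mol is computed as the reaction energy of the methoxymethyl member, -35.6 kcal/mol as that of the trifluoromethyl member; the two differ by 1.9 kcal/mol, with the trifluoromethyl member the lower. The trifluoromethyl member's reaction energy less the methoxymethyl member's equals the energy of an exchange on paper, in which the trifluoromethyl member's reaction runs forwards and the methoxymethyl member's backwards. On going from the gas phase to the conductor-like model of toluene the reaction energy of the methoxymethyl member shifts by +1.5 kcal/mol, the one of the trifluoromethyl member by +0.9 kcal/mol; the difference was -1.3 kcal/mol and becomes -1.9 kcal/mol: a change of 0.6 kcal/mol. Within the class (824 counted pairs from 468 reactions), this change of medium shifts a reaction energy by 0.9 kcal/mol and the difference within a pair by 0.3 kcal/mol, median sizes; in eight pairs out of ten the difference changes by at most 0.6 kcal/mol; 551 pairs can be ranked in the gas phase, and in the conductor-like model of toluene the ranking is unchanged in 524, reversed in none and lost, as too close, in 27; that count includes this pair. On a further pair from this class, take the difference as it stands in the gas phase and use that value in the conductor-like model of toluene: eight pairs out of ten stay within 0.6 kcal/mol; the ranking is kept in 524 of 551 ranked pairs; the 0.3 kcal/mol of a difference compares with 0.9 kcal/mol for a reaction energy on its own: at least double; the accuracy of the continuum model is not what these counts test. For this pair the rule is off by 0.6 kcal/mol, a miss within the 0.6 kcal/mol that covers eight pairs in ten; the ranking is the same both times: the trifluoromethyl member lies lower in the gas phase and in the conductor-like model of toluene.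

How often such an estimate holds was counted on some computed cases of the class; for further cases it may hold less often.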